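Let us put the step on the board: `O(C(=O)C1=C(C)NC(N[C@H:2]1c1c(Cl)cccc1Cl)=O)C.[N:5]1([O:9])C(c2c(cccc2)C1=O)=O>>c1cc(Cl)c(c(c1)Cl)[C:2]1C(=C(NC(N1)=O)C)C(OC)=O.C1(=O)c2c(cccc2)C(=O)[N:5]1[OH:9]`. The forecaster thought of O9 as an oxygen-centred radical that would pull H2 off the tertiary ring carbon C2. This is a hydrogen atom transfer to the phthalimide N-oxyl radical. The forecaster saw the drawings, the bonds that change, the method and the questions, but no number.

We take its reasoning slowly, one strand at a time. It reasoned that the two acyl groups on N5 would make the oxyl reactive and the new oxygen-hydrogen bond fairly strong. It judged that the urea nitrogen next to C2 and the ring carbon-carbon double bond would weaken the carbon-hydrogen bond at C2 by delocalising the developing radical, which it mistakenly took to spread into the ester group; the ester sits on the middle carbon of the allyl unit, and the radical spreads instead to the methyl-bearing ring carbon. The forecaster expected the aryl ring to contribute little. It thought the two ortho chlorines would twist that ring out of conjugation and add some cost at the approach to H2. The forecaster argued that polar charge transfer between substrate and oxyl should lower the barrier. It expected the step to release energy. It inferred a modestly early transition state with H2 a little closer to C2 than to O9. The forecaster assumed that the two partners must partly come apart to reach a collinear transfer geometry. That should raise the barrier, and the ortho chlorines should push in the same direction. The weak bond and the polar assistance should pull the other way. The forecaster concluded with a single value for the barrier and a length for each of the two bonds to H2.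

Now we turn to the calculation and ask how high the step stands. Values are gas-phase electronic energy, measured from the complex of both partners. A neural network potential named OrbMol v2 gave the structures and energies. The potential approximates ωB97M-V/def2-TZVPD. A small network taught on like steps at the potential's target DFT level adjusted the electronic energies and left the geometries unchanged. On the board goes a barrier that comes to 19.7 kcal/mol. The blind guess of 9.0 kcal/mol for the barrier came out 10.7 kcal/mol too low. Beside it we note a -3.0 kcal/mol reaction energy, from the first minimum to the last, with the products still together as one complex. A single arrangement and conformer of the partners was followed, and a lower one is not ruled out.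

Then we look at the nitrogen-oxygen bond of the oxyl. Our notes carry N5-O9 at 1.25 Å at the reactant end of the path, N5-O9 at 1.32 Å in the transition structure and N5-O9 at 1.36 Å at the product end of the path.

Next we take C2-H2, the bond that breaks. We write down C2-H2 at 1.09 Å in the path's first minimum and C2-H2 at 1.30 Å at the saddle. The forecast of 1.25 Å for C2-H2 proved 0.05 Å too short.

Then comes H2-O9, the bond that forms. The computation yields H2-O9 at 0.98 Å at the end of the path and H2-O9 at 1.30 Å in the transition state. The forecast of 1.29 Å for H2-O9 ended up 0.01 Å too short. Electronic energies hold no zero-point energy, while a hydrogen moves in this step. The drawing leaves out a hydrogen bond from the former H2 to an ester oxygen, present at the end.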